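At the reactant end of the path no bond has yet started to change, and the five reacting atoms still form an open chain. The reaction as drawn is `C/[N:3]=[CH:7]/[C:1](C1OCCO1)=[N+:5]=[N-:2]>>C[n:3]1[cH:7][c:1](C2OCCO2)[n:5][n:2]1`. As drawn, from left to right, this step is a ring closure of an alpha-diazoimine to a 1,2,3-triazole. The chain runs N3, C7, C1, N5, N2. N3 is the imine nitrogen and carries a methyl group. The double bond N3-C7 joins it to C7, the imine carbon, which carries one hydrogen. The single bond C7-C1 joins that carbon to C1, the diazo carbon. C1 also bears an acetal group, attached through the carbon that holds two oxygens. This group is a saturated ring of five atoms: three carbons and two oxygens, with the oxygens linked by a two-carbon bridge. From C1 the diazo group continues through N5, which has a formal positive charge, to the terminal nitrogen N2, which has a formal negative charge. N5 and N2 bear no substituent. The two ends of the chain are thus N3 and N2, both of them nitrogens.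

The one new bond is N3-N2, which forms between the imine nitrogen and the terminal nitrogen, so the chain closes on itself. No bond breaks as drawn: every pair of neighbours in the chain stays bonded. The product is `C[n:3]1[cH:7][c:1](C2OCCO2)[n:5][n:2]1`, and it is drawn with no formal charges. Its triazole ring has five atoms, three nitrogens and two carbons. With the ring written in localised bonds, N3-C7 and C1-N5 drop to single bonds and C7-C1 gains double-bond character. N5-N2 stands in the ring as the link between the two nitrogens that bear no substituent. N3 now has three neighbours: the methyl carbon, C7 and N2. The methyl group stays on N3, the hydrogen on C7 and the acetal group on C1, with the bonds of the acetal ring as drawn in the reactant. Counted from the minimum at the reactant end of the path, the energies are electronic, at B3LYP-D3(BJ)/def2-SVP in the gas phase; how far a bond has come is measured by the share made of its change in Wiberg bond order from end to end of the path. The barrier comes to 7.9 kcal/mol, the reaction energy to -23.4 kcal/mol. The saddle point in numbers: N3-N2 2.27 Å (bond order 0.31). At the saddle point the forming bond has come 21% of its way; its class, 54 steps computed alike, has a median of 20%, with eight of ten from 16% to 23%: this step lies inside that span. Cut in two at their median reaction energy, -22.4 kcal/mol, these steps part so: the more downhill half has its saddle points at a median of 19%, the other half at 21%: in this class the bonds have come less far at the saddle points of the more downhill steps; this step is of the more downhill half. Beside two other classes computed alike, from the most downhill on, each with its median reaction energy and the median of how far the bonds have come at its saddle points: 67 steps of the kind an allylboration of an aldehyde: -36.4 kcal/mol, 38%; this step's own class, 54 steps: -22.4 kcal/mol, 20%; 210 steps of the kind a Diels-Alder reaction of an azine with an alkene: -7.0 kcal/mol, 42%. At the more reliable ωB97M-V/def2-TZVP the median reaction energy for the Diels-Alder reaction of an azine with an alkene would be about -13 kcal/mol in place of -7.0 kcal/mol.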